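`C[CH2:6][C:5](=O)[N:3]=[C:2]=N`

An ethyl group and a carbonyl oxygen sit on C5 in this step: `C[CH2:6][C:5](=O)[N:3]=[C:2]=N>>[H]/N=[C:2](\[N:3]=[C:5]=O)[CH2:6]C`. The steps of its class are taken from two public data sets and computed anew: those in which the same pattern of bonds between the same elements forms, breaks and changes in order.

The reactant, `C[CH2:6][C:5](=O)[N:3]=[C:2]=N`, is an acyl carbodiimide, with the one molecule reacting on its own. C5 is the carbonyl carbon of a propanoyl group. Its three neighbours are the oxygen, the methylene carbon C6 of the ethyl group, and N3. The methyl carbon at the other end of the ethyl group stands outside the reacting atoms. N3 is the carbodiimide nitrogen that bears the acyl group, with a single bond to C5 and a double bond to C2. C2 is the central carbon of the carbodiimide unit, and it carries no substituent: it has one double bond to N3 and one to a terminal nitrogen. That terminal nitrogen bears one hydrogen and has no label, and neither its hydrogen nor its bond to C2 is on the list of changes.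

The step carries the ethyl group across from C5 to C2, the carbon on the far side of N3. The C6-C5 bond breaks. The C6-C2 bond forms in the same step. The C5-N3 bond rises to a double bond, and the N3-C2 bond drops to a single bond. At the saddle point, C6, C5, N3 and C2 form a ring of four atoms.

The product, `[H]/N=[C:2](/[CH2:6]C)[N:3]=[C:5]=O`, is an isocyanate: C5 now bears the oxygen and N3, each by a double bond, and C2 now bears the ethyl group beside the imine nitrogen and N3. Neither side carries a formal charge, and both have the same atoms, so the step is an isomerisation.

Gas phase, electronic energies, barriers from the minimum at the reactant end of the path; the geometries come from B3LYP-D3(BJ)/def2-SVP. This step's barrier is 72.2 kcal/mol at B3LYP/def2-SVP and 71.0 kcal/mol at B3LYP-D3(BJ)/def2-SVP: it moves by -1.2 kcal/mol. Its class, 135 steps computed alike, has a median of -0.6 kcal/mol for that change, with eight of ten from -1.4 kcal/mol to +0.3 kcal/mol: this step lies inside that span. The barrier at B3LYP/def2-SVP with the class's median added came within 0.9 kcal/mol of the barrier at B3LYP-D3(BJ)/def2-SVP in eight of ten or more of these steps: allow for as much on a next step of the class. This step's own sum, 71.6 kcal/mol, misses its barrier at B3LYP-D3(BJ)/def2-SVP by 0.6 kcal/mol: within the allowance; taken as it is, the barrier at B3LYP/def2-SVP misses that at B3LYP-D3(BJ)/def2-SVP by 1.2 kcal/mol; this step is one of the 135 steps counted.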